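Which bonds change when this pyranone falls apart, and what does it leave behind?

Let us take it slowly, starting with the groups at the reacting atoms in the drawing, `C[C@@H:6]1[O:7][C:1](=O)[CH2:3][CH:5]=[C:2]1c1cccc(C#N)c1>>C/[CH:6]=[C:2](/c1cccc(C#N)c1)[CH:5]=[CH2:3].O=[C:1]=[O:7]`: C6, drawn as a stereocentre, carries a methyl group and one hydrogen; C2 carries a phenyl ring with a cyano group meta to the point of attachment; C1 carries a carbonyl oxygen. The step drawn here, read from left to right, is a retro-hetero-Diels-Alder loss of carbon dioxide from a 3,6-dihydro-2-pyranone to a diene.

On the left stands one molecule, `C[C@@H:6]1[O:7][C:1](=O)[CH2:3][CH:5]=[C:2]1c1cccc(C#N)c1`, a six-membered ring with one oxygen in it. Going round that ring, O7 links C6 to the carbonyl carbon C1, the methylene carbon C3 joins C1 to C5, C5 is double-bonded to C2, and C2 closes back to C6.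

On the right stand two molecules. The diene `[CH2:3]=[CH:5]/[C:2](=[CH:6]\C)c1cccc(C#N)c1` has a chain running from the methyl group through C6, C2 and C5 to a methylene end at C3, with the aryl ring on C2. Carbon dioxide, `O=[C:1]=[O:7]`, has C1 as its central carbon, with O7 as one oxygen and the carbonyl oxygen of the reactant as the other.

Now the bonds. Two bonds break: C3-C1 and C6-O7. The product side joins no pair of atoms that stood apart in the reactant. C3-C5 rises to a double bond. C2-C6 rises to a double bond. O7-C1 rises to a double bond. C5-C2 drops to a single bond.

Reaction energies are differences between the separate, relaxed molecules of the two sides; the comparison is of electronic energies in the gas phase; the two levels differ in how the energy is computed, not in the structures: the geometries are those of B3LYP-D3(BJ)/def2-SVP. This step's reaction energy is 4.6 kcal/mol at B3LYP-D3(BJ)/def2-SVP and -1.7 kcal/mol at B3LYP-D3(BJ)/def2-TZVP; the shift is -6.3 kcal/mol; the two levels give the reaction energy opposite signs. Among the 492 steps counted for this class, the median shift is -6.4 kcal/mol, with eight of ten between -7.1 kcal/mol and -5.9 kcal/mol; among those counted, this step lies inside that span. With a further step of this class in hand, take 6.4 kcal/mol off its reaction energy at B3LYP-D3(BJ)/def2-SVP to estimate the one at B3LYP-D3(BJ)/def2-TZVP, with a margin of 0.7 kcal/mol, that span's farthest reach from its median; that margin is on the change of level alone. Worked on this step, 4.6 kcal/mol less 6.4 kcal/mol makes -1.8 kcal/mol; the calculation at B3LYP-D3(BJ)/def2-TZVP has -1.7 kcal/mol, a gap of 0.1 kcal/mol, inside the margin. On the same geometries ωB97M-V/def2-TZVP gives this step a reaction energy of +4.4 kcal/mol. Whether the step is uphill or downhill therefore depends on the level.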